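Which bonds change in this step, and what is its computed barrier? The reactant `C[Si](C)(C)[C:2](=[CH2:5])[CH2:9][O:6][C:4]#[N:7]` has a trimethylsilyl group on C2. C2 is double-bonded to the methylene carbon C5 and single-bonded to the methylene carbon C9, and C9 bears O6 of the cyanate, whose cyano group consists of C4 and N7. The product is `C[Si](C)(C)[C:2]([CH2:5][N:7]=[C:4]=[O:6])=[CH2:9]`. As drawn, from left to right, this step is a [3,3]-sigmatropic rearrangement of an allylic cyanate or thiocyanate to an isocyanate or isothiocyanate. The two ends of the allyl unit, C5 and C9, each carry two hydrogens and no other substituent, and the silicon stands between them on C2, bonded directly to neither. N7-C5 forms, joining the cyano nitrogen to the methylene end C5, and O6-C9 breaks. In the allyl unit, C9-C2 rises to a double bond and C2-C5 drops to a single bond. In the other fragment, C4-O6 rises to a double bond and N7-C4 drops from a triple to a double bond, which gives the isocyanate group on C5. At the saddle point the reacting atoms form a ring of six atoms. One level serves throughout, B3LYP-D3(BJ)/def2-SVP, and the energies are electronic; each barrier stands above the reactant at its lowest located minimum; nothing was optimised in a solvent model: the gas-phase geometries are kept, and the energy in such a model is computed on them as they are. This step's barrier is 14.1 kcal/mol in a conductor-like polarizable continuum model of acetonitrile and 13.6 kcal/mol in the SMD (solvation model based on density) continuum model of acetonitrile: the change of model shifts the barrier by -0.5 kcal/mol. Among the steps counted for the class, 384 in all, the median of the shifts is -0.7 kcal/mol, and -1.3 kcal/mol to -0.3 kcal/mol is the span of eight in ten; this step belongs to those counted and lies within that span. As for a further step of this class, take 0.7 kcal/mol off the value in the conductor-like model of acetonitrile, and the result estimates that step's barrier in the SMD model of acetonitrile, in most cases within 0.6 kcal/mol, the farthest that the span runs from its median; the margin speaks of the shift alone and leaves open whether either model is right; with 0.6 kcal/mol of margin on 0.7 kcal/mol, eight cases of ten share the sign of the shift, while its size runs from -1.3 kcal/mol to -0.3 kcal/mol. For the step at hand, 14.1 kcal/mol less 0.7 kcal/mol gives 13.4 kcal/mol; the barrier computed in the SMD model of acetonitrile is 13.6 kcal/mol, so that 0.2 kcal/mol lies between the two, inside the margin; without the 0.7 kcal/mol of the rule the gap is 0.5 kcal/mol.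

How often such an estimate holds was counted on some computed cases of the class; for further cases it may hold less often.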